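Look at the two molecules before anything else. In `C[C:7](C)=[CH:1][NH2:4]` the carbon C7 carries two methyl groups and is double-bonded to C1, and C1 bears the amino nitrogen N4, which holds the hydrogen H4. In `N[C:8]#[CH:3]` the triple bond runs between C8, which bears an amino group, and C3, the end that carries only a hydrogen. The product is `[H]/[N:4]=[CH:1]/[C:7](C)(C)/[CH:3]=[CH:8]/N`.

What has to happen to get there? Two bonds form, C7-C3 and H4-C8. One bond breaks, N4-H4. Around them the multiple bonds are redrawn. N4-C1 rises to a double bond. C7-C1 drops to a single bond. C8-C3, the triple bond of the alkyne, is a double bond in the product. Follow the reacting atoms round, N4, H4, C8, C3, C7, C1, and you see that at the saddle point they form a ring of six atoms.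

Now you need a height for this saddle point, and a height always belongs to a level. Here is the convention: energies are given in electronic energy at B3LYP-D3(BJ)/def2-SVP in the gas phase, unless something else is named, and a barrier is counted from the separated molecules. The saddle point and the minima on both sides were optimised at that level, and every other level is a single point on those structures.

How high is the barrier at the geometry's own level? The calculation gives a 19.1 kcal/mol barrier in electronic energy above the separated molecules at B3LYP-D3(BJ)/def2-SVP in the gas phase.

What is left when you take the dispersion term away and keep everything else? You then find a 25.9 kcal/mol barrier in electronic energy above the separated molecules at B3LYP/def2-SVP//B3LYP-D3(BJ)/def2-SVP in the gas phase. The contribution of that term has its own statement: at B3LYP-D3(BJ)/def2-SVP, in electronic energy, the D3(BJ) dispersion term lowers the barrier, counted from the separated molecules, by 6.8 kcal/mol.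

Which number do you get from the next level on these structures? The single points yield a 27.2 kcal/mol barrier in electronic energy above the separated molecules at M06-2X/def2-TZVP//B3LYP-D3(BJ)/def2-SVP in the gas phase. For the shift, set against B3LYP-D3(BJ)/def2-SVP, M06-2X/def2-TZVP//B3LYP-D3(BJ)/def2-SVP raises the barrier, counted from the separated molecules, by 8.0 kcal/mol, both in electronic energy in the gas phase.

And the remaining level? It comes out as a 26.5 kcal/mol barrier in electronic energy above the separated molecules at ωB97M-V/def2-TZVP//B3LYP-D3(BJ)/def2-SVP in the gas phase. Here, set against B3LYP-D3(BJ)/def2-SVP, ωB97M-V/def2-TZVP//B3LYP-D3(BJ)/def2-SVP raises the barrier, counted from the separated molecules, by 7.3 kcal/mol, both in electronic energy in the gas phase.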